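`CC1(C)CC[CH:8]([S@:5](C)=[O:3])[CH2:4]C1`

A: Look at the groups. Ring carbon C8 carries the sulfur S5, and S5 carries a methyl group and the oxygen O3. The neighbouring ring carbon, C4, carries the hydrogen H4. The six-membered ring also has a carbon with two methyl groups.

B: And the step as drawn?

A: `CC1(C)CC[CH:8]([S@:5](C)=[O:3])[CH2:4]C1>>C[S:5][OH:3].CC1(C)CC[CH:8]=[CH:4]C1`

B: Which bonds change, going by the drawing?

A: The H4-O3 bond forms. The H4-C4 bond breaks. The C8-S5 bond breaks. C4-C8 rises to a double bond in the ring, and S5-O3 drops to a single bond. Sulfur keeps its methyl group and O3, and H4 now stands on that oxygen.

B: So what do we call it?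

A: As drawn, from left to right, this step is a sulfoxide syn elimination.

B: Where was the geometry found?

A: The saddle point and the minima on both sides were optimised at B3LYP-D3(BJ)/def2-SVP. Each other level is a single point on those geometries.

B: Then the open questions are these. How high is the saddle point above the reactant? What energy lies between the two sides? How far do those numbers differ from level to level?

A: Start at the geometry's own level. The setting, unless another is named: electronic energy, B3LYP-D3(BJ)/def2-SVP, the gas phase, with a barrier measured from the reactant at its lowest located minimum.

B: How high, then?

A: The calculation gives a barrier of 28.2 kcal/mol in electronic energy above the reactant at its lowest located minimum at B3LYP-D3(BJ)/def2-SVP in the gas phase.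

B: And between the two sides?

A: The step has a reaction energy that comes to 11.7 kcal/mol in electronic energy between the separate, relaxed molecules of the two sides at B3LYP-D3(BJ)/def2-SVP in the gas phase.

B: Keep the functional and take the other basis set in these names. What is the height there?

A: That single point gives a barrier of 35.0 kcal/mol in electronic energy above the reactant at its lowest located minimum at B3LYP-D3(BJ)/def2-TZVP//B3LYP-D3(BJ)/def2-SVP in the gas phase.

B: What is the shift?

A: Going from B3LYP-D3(BJ)/def2-SVP to B3LYP-D3(BJ)/def2-TZVP//B3LYP-D3(BJ)/def2-SVP, in electronic energy in the gas phase, raises the barrier, counted from the reactant at its lowest located minimum, by 6.8 kcal/mol.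

B: And the two sides?

A: Computed here is a reaction energy that comes to 17.4 kcal/mol in electronic energy between the separate, relaxed molecules of the two sides at B3LYP-D3(BJ)/def2-TZVP//B3LYP-D3(BJ)/def2-SVP in the gas phase.

B: Now keep that basis set and change the functional. What is the height?

A: The single point on those geometries yields a barrier of 37.1 kcal/mol in electronic energy above the reactant at its lowest located minimum at PBE0-D3(BJ)/def2-TZVP//B3LYP-D3(BJ)/def2-SVP in the gas phase.

B: The shift, counted against the geometry's own level?

A: Going from B3LYP-D3(BJ)/def2-SVP to PBE0-D3(BJ)/def2-TZVP//B3LYP-D3(BJ)/def2-SVP, in electronic energy in the gas phase, raises the barrier, counted from the reactant at its lowest located minimum, by 8.9 kcal/mol.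

B: And the two sides, for the last of the three?

A: The step there has a reaction energy that comes to 22.4 kcal/mol in electronic energy between the separate, relaxed molecules of the two sides at PBE0-D3(BJ)/def2-TZVP//B3LYP-D3(BJ)/def2-SVP in the gas phase.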